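`C[N:7](C)[C:2]CC(F)(F)F.C[SiH3:1]`

The forecaster thought of the carbon C2 on seeing `C[N:7](C)[C:2]CC(F)(F)F.C[SiH3:1]>>C[N:7](C)[C@H:2](CC(F)(F)F)[SiH2:1]C`. As drawn, from left to right, this step is an insertion of a singlet carbene into the Si-H bond of a hydrosilane. Partner A is `C[N:7](C)[C:2]CC(F)(F)F`, which bears C2 and N7, and partner B is `C[SiH3:1]`, which bears Si1 and H1.

What can be read off the drawing alone? C2 begins with two neighbours, N7 and the methylene carbon of the trifluoroethyl chain. In the product it has four, with Si1 and H1 added. N7 carries two methyl groups on both sides of the arrow. Si1 keeps its methyl group and two hydrogens. The drawing demands a new bond C2-Si1 and a new bond C2-H1, and Si1-H1 breaks.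

What has to be known beyond that? A sceptic would ask for the height of the barrier, the lengths of the changing bonds at the top, and the place of that top along the path. The forecaster reasoned that the dimethylamino group would give its lone pair to the empty orbital of C2. It reasoned that this lone pair would have to be partly decoupled on the approach and that the barrier would go up with that. The trifluoroethyl group was thought to counteract that effect. The forecaster guessed a figure for the barrier from that balance. The forecaster reasoned that two strong bonds gained for one weak bond lost should make the step strongly exothermic. It concluded that the transition state should therefore be early. It expected Si1-H1 to be stretched moderately from its normal length. It expected C2-Si1 to be still long.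

A forecast of this kind rests on structures alone, and each of its claims needs a number set against it. How high is the climb, and counted from where? Barriers are counted from the complex of the two partners; unless something else is named they are given in electronic energy, in the gas phase, at ωB97M-V/def2-TZVP//B3LYP-D3(BJ)/def2-SVP. Does the choice of functional move the figure? Keeping the structures of the saddle point and of the minima on both sides as B3LYP-D3(BJ)/def2-SVP gave them, the barrier in electronic energy above the complex of the two partners in the gas phase is 7.9 kcal/mol at B3LYP-D3(BJ)/def2-SVP, 10.0 kcal/mol at M06-2X/6-311+G(d,p), 10.0 kcal/mol at ωB97X-D/6-311+G(d,p), 8.8 kcal/mol at ωB97X-D/def2-TZVP and 8.9 kcal/mol at ωB97M-V/def2-TZVP. The blind forecast of 12.0 kcal/mol for the barrier in electronic energy above the complex of the two partners at ωB97M-V/def2-TZVP//B3LYP-D3(BJ)/def2-SVP in the gas phase came out 3.1 kcal/mol too high.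

What lies between the two ends of the path? Next comes a reaction energy of -48.5 kcal/mol in electronic energy between the minima at the two ends of the path at ωB97M-V/def2-TZVP//B3LYP-D3(BJ)/def2-SVP in the gas phase.

What does reaching the top cost each partner? The electronic distortion energy of partner B at B3LYP-D3(BJ)/def2-SVP in the gas phase, 16.5 kcal/mol, is larger than that of partner A, 4.2 kcal/mol. Against that cost stands an electronic interaction energy of -19.5 kcal/mol between the two distorted partners at the transition state at B3LYP-D3(BJ)/def2-SVP in the gas phase. Which pairing of frontier orbitals lies nearer? The gap from the HOMO of partner B to the LUMO of partner A at B3LYP-D3(BJ)/def2-SVP, 8.4 eV, is larger than the gap from the HOMO of partner A to the LUMO of partner B at B3LYP-D3(BJ)/def2-SVP, 6.3 eV.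

Now the geometry, one bond at a time. How far has the breaking bond stretched? The optimised structures have an Si1-H1 distance of 1.49 Å at the reactant end of the path and an Si1-H1 distance of 1.60 Å at the transition state. The forecast of 1.65 Å for Si1-H1 came out 0.05 Å too long, which counts as a hit.

And the carbon-silicon contact? The computed geometries have a C2-Si1 distance of 1.94 Å at the product end of the path and a C2-Si1 distance of 2.09 Å at the transition state. The forecast of 2.35 Å for C2-Si1 came out 0.26 Å too long.

What of the contact that the migrating hydrogen must make? The same geometries carry a C2-H1 distance of 1.12 Å at the product end of the path and a C2-H1 distance of 1.89 Å at the transition state.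

What common measure can set these three bonds side by side? By bond order is meant the Wiberg bond order in the IAO basis, by charge the IAO charge, at B3LYP-D3(BJ)/def2-SVP. Does charge pass between the partners? Partner A has given up 0.09 e of charge at the transition state, and partner B has taken up 0.09 e of charge at the transition state. The three bonds themselves come with a bond order of 0.53 for C2-Si1 at the transition state, a bond order of 0.23 for C2-H1 and a bond order of 0.63 for Si1-H1.

How many stages does the path have, and how do the bonds move against one another? The path has a single stage. Along the path C2-H1 lags behind C2-Si1, and along the path Si1-H1 and C2-H1 change together.

What remains is the place of the top, which needs each bond's share of its whole change. C2-Si1 stands at 58% of its change in bond order at the transition state. C2-H1 stands at 25% of its change in bond order. Si1-H1 stands at 34% of its change in bond order. The three forming and breaking bonds have made 39% of their change in bond order on average. The blind forecast that the transition state would be early holds: the saddle point is early.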